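Two imine groups and a methylene end flank the reacting atoms of the step `[H]/N=[CH:7]/[C:3](=C)[N:2]=[C:9](C)C>>[H]/N=[CH:7]/[N+:2](=[C:9](C)C)[C-:3]=C`. Sorted by what happens to the bonds, this step stands with steps that start from one molecule, from two public data sets, recomputed at one level, in which likewise a carbon-nitrogen bond forms and a carbon-carbon bond breaks. Membership goes by the changing bonds and by which of them share an atom, not by what else the molecule bears; the largest member has 10 non-hydrogen atoms. The reactant is an open chain with two carbon-nitrogen double bonds and one carbon-carbon double bond. C3 stands at the branch point of that chain: it carries the methylene end through its double bond and has single bonds to C7 and N2. C7 bears one hydrogen and is doubly bonded to a nitrogen that carries a hydrogen of its own. N2 is doubly bonded to C9, and two methyl groups stand on C9. C7 and N2 are both neighbours of C3 and share no bond in the reactant. In the step, C3-C7 breaks and C7-N2 forms, so the imine carbon C7, with its hydrogen and its imine nitrogen, passes from C3 to N2. In the product, N2 bears three carbons, C3, C7 and C9, and a formal positive charge; C3 bears a formal negative charge and has N2 and its methylene end as its partners. One level throughout, B3LYP-D3(BJ)/def2-SVP, gas phase, geometries and harmonic frequencies included; in this class one molecule passes through the saddle point; each barrier is taken from the minimum at the reactant end of the path. To the electronic barrier is added the change in zero-point energy, the energy that a molecule's vibrations keep even at absolute zero. -2.5 kcal/mol: that is the correction of this step, whose barrier is 78.0 kcal/mol in electronic energy and 75.5 kcal/mol with zero-point energy. -2.1 kcal/mol is the median correction over 250 of the class's steps, and -3.1 kcal/mol to -1.7 kcal/mol holds four in five of them; the step told here lies inside that range. A margin of 1.0 kcal/mol around the electronic barrier less 2.1 kcal/mol took in at least four in five of these steps: keep it for a further step. Checked on this step itself: 75.9 kcal/mol from the rule, 75.5 kcal/mol from the calculation, a distance of 0.4 kcal/mol, inside the margin.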